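Good, let us start with two drawings on the board and nothing else: `[H]/N=[C:4](\[O:6]N)[NH:3][CH:7]=C>>N=[C:4]=[NH:3].C=[CH:7][O:6]N`, which we call the first reaction, and `CC1([CH2:1][CH2:10][NH2:11])CO1>>[NH2+:11]=[CH-:10].CC1([CH3:1])CO1`, which we call the second reaction. Each has one molecule on the left and two on the right, and we read each of them slowly, atom by atom, before we ask the calculation anything.

Take the first reaction. What goes in is `[H]/N=[C:4](\[O:6]N)[NH:3][CH:7]=C`, an open-chain isourea. Its centre is C4, a carbon with three neighbours. One neighbour is an unlabelled nitrogen, joined to C4 by a double bond and carrying one hydrogen. Another neighbour is O6, and O6 in turn carries an amino group, which puts the oxygen between C4 and a nitrogen. The third neighbour is N3, which holds one hydrogen and links C4 to C7. C7 is the inner carbon of a vinyl group: it holds one hydrogen and a double bond to a methylene end. There is no ring anywhere in this molecule, and its heavy atoms are three nitrogens, one oxygen and three carbons.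

Now the changes, one bond at a time. C7-O6 forms, a new bond from the vinyl group to the oxygen. N3-C7 breaks, and the vinyl group parts from the nitrogen that held it. C4-O6 breaks too, and the oxygen parts from the central carbon. N3-C4 rises to a double bond.

On the right stand two neutral molecules. `N=[C:4]=[NH:3]` is the parent carbodiimide: C4 is now doubly bonded to both of its nitrogens, and each nitrogen still holds its one hydrogen. `C=[CH:7][O:6]N` is the vinyl group on O6, with the amino group still in place on the oxygen. So the vinyl group has moved from N3 to O6, and the molecule has come apart at C4 in the same step. Every hydrogen ends on the atom that carried it at the start. What is there at the end that was not there at the start is a carbon with two double bonds and a vinyl group on oxygen. At the transition state the reacting atoms N3, C4, O6 and C7 form a ring of four atoms. Here one molecule ends as two, and the calculation takes us along that path.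

The level is ωB97M-V/def2-TZVP on geometries from B3LYP-D3(BJ)/def2-SVP in the gas phase throughout; each barrier is counted from the minimum at the reactant end of the path. Zero-point and thermal terms come from a frequency calculation at B3LYP-D3(BJ)/def2-SVP, at 298.15 K. For the first reaction, in kcal/mol: 84.0 in electronic energy, 79.8 with zero-point energy, 79.9 as an enthalpy, 80.0 as a free energy (harmonic, 1 atm), 79.8 as a free energy (low modes after Grimme, 1 M).

Now the other drawing. What goes in for the second reaction is `CC1([CH2:1][CH2:10][NH2:11])CO1`, an epoxide: a ring of three atoms, two carbons and one oxygen. One ring carbon is a methylene. The other ring carbon bears two substituents, a methyl group and a chain of two carbons. C1 is the chain carbon joined to the ring, C10 is the next one along, and H10 is one of the two hydrogens on C10. N11 ends the chain, an amino group on C10. The heavy atoms are five carbons, one nitrogen and one oxygen.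

Four bonds change here too, and none of them lies in the ring. C1-C10 breaks, which cuts the chain in two. C10-H10 breaks. C1-H10 forms, and the hydrogen H10 has moved from C10 to C1. C10-N11 rises to a double bond.

On the right, `CC1([CH3:1])CO1` keeps the epoxide ring, and C1 has become a methyl group, so the ring carbon now bears two methyl groups. `[NH2+:11]=[CH-:10]` holds the two remaining heavy atoms: C10 with one hydrogen and a formal negative charge, N11 with two hydrogens and a formal positive charge, the pair joined by a double bond. At the transition state C1, H10 and C10 form a ring of three atoms, and the bond C10-N11 lies outside it. Here too one molecule ends as two.

The barrier of the second reaction, kind by kind, in kcal/mol: 79.3 (electronic energy), 74.2 (with zero-point energy), 74.6 (enthalpy), 74.1 (free energy, harmonic, 1 atm), 73.8 (free energy, low modes after Grimme, 1 M).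

Looking across the board at both drawings, we note that in the second reaction a hydrogen is among the atoms whose bonds form or break, in the first reaction none is; both start from one molecule and end as more than one; the two are paired because their electronic barriers lie within 5.0 kcal/mol, their heavy atoms within three, they share no molecule and are not of one class.

The drawings have a common outline. Each reaction has four named atoms and four bonds that change: one new bond, two that break, and one that rises to a double bond. In each, one atom changes partner: C7 goes from N3 to O6, and H10 goes from C10 to C1. The drawings part ways in many places. The atom that moves is a carbon carrying a double bond on the one side of the board and a lone hydrogen on the other. The ring at the transition state takes in all four named atoms on the one side and three of them on the other. One reactant is an open chain with three nitrogens; the other has one nitrogen and carries an epoxide ring from start to end. One pair of products has no formal charges at all, and the other pair has one neutral molecule beside one with two formal charges. Each reaction also keeps something whole: the amino group on oxygen on the one side, the epoxide ring on the other.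

Moving the standard state from 1 atm to 1 M leaves both free-energy barriers as they are: in each reaction one species goes in and one saddle point comes out. The low modes' treatment after Grimme moves the first reaction's barrier by about -0.2 and the second's by about -0.2 kcal/mol in the last step, apart from the standard state. In electronic energy the first reaction's barrier is the higher by 4.7 kcal/mol, in free energy (low modes after Grimme, 1 M) by 6.0 kcal/mol: the gap has grown by 1.3 kcal/mol. Zero-point energy gives +0.9, the step to enthalpy -0.3, the step to free energy +0.6 and the last step +0.1 kcal/mol to the first reaction's barrier less the second's: in sum +1.3 kcal/mol, from +4.7 kcal/mol in electronic energy to +6.0 kcal/mol in free energy (low modes after Grimme, 1 M); a plus raises the first reaction's barrier against the second's. The largest of the four parts is that of zero-point energy; that step leads in 81 of every 100 pairs of this kind (a hydrogen at the changing bonds in one reaction alone; both from one molecule to more than one) drawn as this one is, computed alike, in which one step leads at all. Adding zero-point energy moves the second reaction's barrier by -5.1 and the first reaction's by -4.2 kcal/mol: the second reaction's step is the lower by 0.9 kcal/mol.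

In the second reaction, C10-H10 breaks at the end of the side chain, on the carbon that carries the amino group.

Above 2,500 cm-1 the first reaction has seven modes in the reactant and seven at the saddle point, the second eleven and ten; in both the first count equals the number of bonds to hydrogen atoms; the second reaction has one such mode fewer at its saddle point and one bond to hydrogen that breaks, C10-H10; the first reaction has none fewer and none that breaks.

Set the stretches of the bonds to hydrogen apart from everything else, and the first reaction's zero-point step has -0.1 from the modes above 2,500 cm-1 and -4.1 kcal/mol from all other modes together, the second's -4.1 and -1.0 kcal/mol: the part of the modes above 2,500 cm-1 is the lower in the second reaction, by 4.0 kcal/mol.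

For the two reactions on our board, as in 82 of 100 pairs of this kind, the reaction with a hydrogen among the atoms whose bonds form or break has the lower zero-point step; this share is counted over all pairs of the kind, and asks only which zero-point step is the lower.

The modes above 2,500 cm-1 are the stretches of the bonds to hydrogen; in the second reaction the hydrogen whose bond breaks has no such stretch at the saddle point, and that stretch's zero-point energy comes off the barrier; the modes above 2,500 cm-1 put 4.0 kcal/mol between the two zero-point steps, and all other modes together take back 3.1 kcal/mol of it.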